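A: Take the two rings as drawn: `O=[C:9]1[CH2:7][CH:6]=[CH:5][CH2:1][O:3]1` for the hydrogen member and `CO[C:6]1=[CH:5][CH2:1][O:3][C:9](=O)[CH2:7]1` for the methoxy member. Each is a six-membered ring holding an ester group. O3 is bonded to C1 and to the carbonyl carbon C9, C5 and C6 share the double bond, and C7 links C6 to C9.

B: Where is the one change?

A: On C6, which carries either a hydrogen or a methoxy group.

B: Is C6 itself a reacting atom?

A: C7-C9 breaks and C1-O3 breaks, and neither of these bonds touches C6. As drawn, C7-C6 rises to a double bond and C6-C5 drops to a single bond, while C1-C5 and O3-C9 also rise to double bonds. The products are carbon dioxide and a diene, `C=CC=C` from the hydrogen member and `C=CC(=C)OC` from the methoxy member.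

B: What would one expect from the group on that carbon?

A: The forecaster pictured O3 leaving C1 with negative charge on the oxygen. It reasoned that the carbon frame C1, C5, C6 would take on allyl-cation character. It expected an oxygen lone pair of the methoxy group to stabilize that positive charge at C6. It concluded that the methoxy member would have the lower barrier, and it guessed a size for the gap.

B: The barriers themselves?

A: Barriers are counted from the reactant at its lowest located minimum; unless something else is named they are given in electronic energy, in the gas phase, at ωB97M-V/def2-TZVP//B3LYP-D3(BJ)/def2-SVP. The blind forecast that the methoxy member would have the lower barrier holds: the barrier in electronic energy above the reactant at its lowest located minimum at ωB97M-V/def2-TZVP//B3LYP-D3(BJ)/def2-SVP in the gas phase for the hydrogen member, 45.4 kcal/mol, is higher than that for the methoxy member, 37.7 kcal/mol.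

B: And the size of the gap?

A: The blind forecast of 4.0 kcal/mol for the gap by which the methoxy member would lie below the other, both barriers taken in electronic energy above the reactant at its lowest located minimum at ωB97M-V/def2-TZVP//B3LYP-D3(BJ)/def2-SVP in the gas phase, came out 3.7 kcal/mol too small.

B: Put from one member to the other?

A: The barrier in electronic energy above the reactant at its lowest located minimum at ωB97M-V/def2-TZVP//B3LYP-D3(BJ)/def2-SVP in the gas phase of the methoxy member lies 7.7 kcal/mol below that of the hydrogen member.

B: Now the transition states. C6 is bonded to C7, and C7 is one end of C7-C9.

A: Bond orders are Wiberg bond orders in the IAO basis and charges are IAO charges, at B3LYP-D3(BJ)/def2-SVP. The share of its change in bond order that C7-C9 has made at the transition state of the hydrogen member, 38%, is larger than that at the transition state of the methoxy member, 24%.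

B: And C1-O3, with the carbons C1 and C9?

A: The two members are about the same in the share of its change in bond order that C1-O3 has made, the charge on C1 and the charge on C9, all at the transition state.

B: Which bond stands further along within each member?

A: At the transition state of the hydrogen member, C1-O3 is further along than C7-C9, and C1-O3 is further along than C7-C9 at the transition state of the methoxy member. As for the place on the path, the transition state is central in both members.

B: Where does each step end?

A: The reaction energy in electronic energy between the separate, relaxed molecules of the two sides at ωB97M-V/def2-TZVP//B3LYP-D3(BJ)/def2-SVP in the gas phase for the hydrogen member, 1.0 kcal/mol, and that for the methoxy member, 1.8 kcal/mol, are about the same.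

B: Now O3, bonded to C1 in both rings. What charge does it carry at the transition state?

A: The charge on O3 at the transition state of the methoxy member, -0.47 e, is more negative than that at the transition state of the hydrogen member, -0.42 e.

B: And C7?

A: The charge on C7 at the transition state of the hydrogen member, -0.32 e, is more positive than that at the transition state of the methoxy member, -0.36 e.

B: Does the charge on C7 at the transition state go along with the barrier here?

A: In this pair the lower barrier in electronic energy above the reactant at its lowest located minimum at ωB97M-V/def2-TZVP//B3LYP-D3(BJ)/def2-SVP in the gas phase goes with the more negative charge on C7 at the transition state.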